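The forecaster had the drawn structures, the list of bonds that change, the level and the medium. It had no number of the calculation. I write the step down as it stood in front of it: `[H]/N=[CH:9]/[N:6](C)/[N:1]=[N:8]\[H]>>[H]/N=[CH:9]/[N+:1](=[N:8]/[H])[N-:6]C`.

I read this atom by atom. In the reactant, N6 carries the methyl group, C9 and N1. N1 stands between N6 and N8. In the product, C9 sits on N1. N6 keeps the methyl group and N1, and it bears a formal minus charge. N1 bears a formal plus charge. C9-N1 forms. N6-C9 breaks. So C9 moves from one nitrogen to its neighbour, across the nitrogen-nitrogen bond that joins them. That is the whole event, and I hold on to it.

Now the forecast, one step at a time. The forecaster pictured C9 bridging N6 and N1 in a three-membered arrangement. The forecaster reasoned that C9 would hold two partial bonds at roughly the same moment. It expected such a passage to be costly. The forecaster thought the reactant would be a stabilised, neutral, conjugated system. It reasoned that the separated charges of the product would be poorly stabilised. It expected the product to lie above the reactant. That should push the saddle point toward the product side. The forecaster concluded that the transition state would be late. It expected C9-N1 to be the shorter of the two partial bonds. It guessed a length for each of them and a figure for the barrier.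

I turn to the calculation and take the geometry before anything else. The bond that breaks comes up now. The path starts with N6-C9 at 1.38 Å at the reactant end of the path. The saddle point then has N6-C9 at 1.87 Å at the transition state. The forecast of 1.95 Å for N6-C9 is 0.08 Å longer than the calculated value and counts as a hit.

The bond that forms is next. The optimised saddle point has C9-N1 at 1.66 Å. The forecast of 1.80 Å for C9-N1 is 0.14 Å longer than the calculated value and counts as a hit. The path ends with C9-N1 at 1.48 Å at the product end of the path. I set the two bonds side by side at the saddle point: N6-C9 at the transition state, 1.87 Å, is longer than C9-N1, 1.66 Å.

Does one motion carry both bonds? The saddle point has a single imaginary frequency of 692i cm-1. Of the stretching of the two forming and breaking bonds in the imaginary mode, N6-C9 makes up 56%. The path runs in one stage, and along the path N6-C9 and C9-N1 change together.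

Lengths are one measure, and I want a second one. For that, by bond order is meant the Wiberg bond order in the IAO basis, by charge the IAO charge. The two bonds at the migrating carbon show a bond order of 0.57 for C9-N1 at the transition state and a bond order of 0.43 for N6-C9. The two nitrogen-nitrogen bonds show a bond order of 1.13 for N6-N1 and a bond order of 1.67 for N1-N8.

How far has each bond come? C9-N1 has made 62% of its change in bond order. N6-C9 has made 64% of its change in bond order. At the transition state, N6-C9 and C9-N1 are about equally far along. On average the two forming and breaking bonds stand at 63% of their change in bond order at the transition state. The blind forecast that the transition state would be late holds: the saddle point is late.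

That leaves the energies, and I need a convention for them: energies are given in electronic energy at B3LYP-D3(BJ)/def2-SVP in the gas phase, unless something else is named, and a barrier is counted from the minimum at the reactant end of the path. The two ends of the step stand apart by a 23.7 kcal/mol reaction energy in electronic energy between the minima at the two ends of the path at B3LYP-D3(BJ)/def2-SVP in the gas phase.

Now the saddle point itself. One functional on the optimised geometry gives a barrier of 72.0 kcal/mol in electronic energy above the minimum at the reactant end of the path at M06-2X/def2-TZVP//B3LYP-D3(BJ)/def2-SVP in the gas phase. A second one gives a barrier of 71.7 kcal/mol in electronic energy above the minimum at the reactant end of the path at ωB97M-V/def2-TZVP//B3LYP-D3(BJ)/def2-SVP in the gas phase. Last comes a barrier of 72.2 kcal/mol in electronic energy above the minimum at the reactant end of the path at B3LYP-D3(BJ)/def2-SVP in the gas phase. The blind forecast of 42.0 kcal/mol for the barrier in electronic energy above the minimum at the reactant end of the path at B3LYP-D3(BJ)/def2-SVP in the gas phase lies 30.2 kcal/mol under the calculated value.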